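Note to self, reading the drawing first, `CC(C)O[C:8]1=[C:7](C(F)(F)F)[C@H:2]2CC[C@@H:1]1[C:3]2=[O:4]>>CC(C)O[C:8]1=[CH:1]CC[CH:2]=[C:7]1C(F)(F)F.[C-:3]#[O+:4]`: an isopropoxy group sits on C8 and a trifluoromethyl group on C7, and these two carbons share the double bond of the reactant. C8 is bonded to C1, and C7 is bonded to C2. C1 and C2 each carry one hydrogen. Each of them is also bonded to the ketone carbon C3, whose oxygen is O4, so C3 is a one-atom link between C1 and C2. The other link between them is a chain of two methylene carbons. The reactant is a ketone and an enol ether in one molecule, with no other functional group apart from the fluorines of the trifluoromethyl group.

In this step C2-C3 and C1-C3 break, and C3 leaves with O4. C2-C7 rises to a double bond, C8-C1 rises to a double bond, and C7-C8 drops to a single bond. Two molecules come out of one. The small one is carbon monoxide, drawn with a triple bond and a formal charge on each of its two atoms. The new feature of the large one is a six-membered carbon ring with two double bonds, and the ketone group is gone from it.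

This reaction's class has a card (the numbers of one class's reactions, counted together), which rests on 33 reactions of our own computing; each is, as drawn, a cheletropic loss of carbon monoxide from a cyclic ketone to a diene; these reactions all start from a 7-norbornenone with groups on both carbons of the double bond; in all they have 15 to 19 non-hydrogen atoms. At ωB97M-V/def2-TZVP//B3LYP-D3(BJ)/def2-SVP in the gas phase, all energies are electronic; a barrier counts from the minimum at the reactant end of the path. Eight of ten barriers of the card lie between 35.6 kcal/mol and 39.3 kcal/mol; the median is 38.1 kcal/mol. As an estimate for a member left out, the median of the others has a mean absolute error of 1.2 kcal/mol; for 82% of the members it lies within two kcal/mol. This reaction's own estimate, made without it, is 38.1 kcal/mol. This reaction's calculated barrier is 38.1 kcal/mol. Held against the range that eight in ten of the card's barriers fill, this barrier lies inside it. Estimate and calculation agree to the tenth, where the card's mean error is 1.2 kcal/mol. Of the two breaking bonds the card counts, in each reaction, the shorter and the longer; at the saddle point, the shorter breaking bond (C2-C3 here) measures 1.96 Å to 2.10 Å in eight of ten of the card's reactions, 2.05 Å by the card's estimate and 2.07 Å in the calculation; the longer breaking bond (C1-C3 here) measures 2.11 Å to 2.27 Å in eight of ten of the card's reactions, 2.16 Å by the card's estimate and 2.10 Å in the calculation.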